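`C/[CH:6]=[CH:5]\[CH:4]=[O:1].CO[CH:2]=[CH2:3]`

Look at the ring of six reacting atoms at the saddle point: O1, C4, C5, C6, C3 and C2. Which molecules bring these atoms? You can read that off the reaction as drawn: `C/[CH:6]=[CH:5]\[CH:4]=[O:1].CO[CH:2]=[CH2:3]>>CO[C@H:2]1[O:1][CH:4]=[CH:5][C@@H:6](C)[CH2:3]1`

As drawn, from left to right, this step is a hetero-Diels-Alder reaction of a heterodiene with an alkene.

Take the left side. In `C/[CH:6]=[CH:5]\[CH:4]=[O:1]` the four atoms C6, C5, C4 and O1 lie in a row, with double bonds at C6-C5 and C4-O1 and a methyl group on C6. In `[CH2:3]=[CH:2]OC` the double bond C3-C2 carries a methoxy group on C2. What has to change? Two bonds form, C6-C3 and O1-C2, and they close the ring of the product, which holds one oxygen and five carbons. C6-C5 drops to a single bond, C4-O1 drops to a single bond and C3-C2 drops to a single bond, while C5-C4 rises to a double bond. In the product you find the methyl group on C6 and the methoxy group on C2.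

The transition state between these two sides has exo shape. It was optimised at B3LYP-D3(BJ)/def2-SVP, and so were the minima on both sides. Every other level you meet here is a single point on those geometries. That leaves you with open questions. How high is the barrier at each level? How far apart do the levels place it? And what becomes of the reaction energy?

Now for the energies: what follows is electronic energy at B3LYP-D3(BJ)/def2-SVP in the gas phase, with each barrier counted from the separated molecules, wherever nothing else is named.

What does a change of level do to the barrier? Set against B3LYP-D3(BJ)/def2-SVP, PBE0-D3(BJ)/def2-TZVP//B3LYP-D3(BJ)/def2-SVP raises the barrier, counted from the separated molecules, by 1.2 kcal/mol; both barriers are in electronic energy in the gas phase. And the remaining level? Set against B3LYP-D3(BJ)/def2-SVP, ωB97X-D/def2-SVP//B3LYP-D3(BJ)/def2-SVP raises the barrier, counted from the separated molecules, by 4.0 kcal/mol; both barriers are in electronic energy in the gas phase.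

So how high is the barrier itself? Level after level on the same structures (the saddle point and the minima on both sides, from B3LYP-D3(BJ)/def2-SVP), the barrier in electronic energy above the separated molecules in the gas phase reads 13.9 kcal/mol at B3LYP-D3(BJ)/def2-SVP, 15.1 kcal/mol at PBE0-D3(BJ)/def2-TZVP and 17.9 kcal/mol at ωB97X-D/def2-SVP.

Now turn to the two ends of the step, the separate reactants and the product. For these, the calculation gives a reaction energy of -33.1 kcal/mol in electronic energy between the separate, relaxed molecules of the two sides at B3LYP-D3(BJ)/def2-SVP in the gas phase. Beside it stands a reaction energy of -36.4 kcal/mol in electronic energy between the separate, relaxed molecules of the two sides at PBE0-D3(BJ)/def2-TZVP//B3LYP-D3(BJ)/def2-SVP in the gas phase. The third entry is a reaction energy of -38.5 kcal/mol in electronic energy between the separate, relaxed molecules of the two sides at ωB97X-D/def2-SVP//B3LYP-D3(BJ)/def2-SVP in the gas phase.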